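The labels of `CC(C)/[CH:1]=[S+:5]/[O-:3].Brc1ccc([CH:4]=[CH2:9])cc1>>CC(C)[C@@H:1]1[S:5][O:3][CH2:9][C@H:4]1c1ccc(Br)cc1` name the bonds to be made, C1-C4 and O3-C9, and the two double bonds to be given up, C1-S5 and C4-C9. As drawn, from left to right, this step is a 1,3-dipolar cycloaddition of a sulfine (a thiocarbonyl oxide) to an alkene. The reacting end of the sulfine `CC(C)/[CH:1]=[S+:5]/[O-:3]` is the chain of C1, S5 and O3. C1 carries one hydrogen and an isopropyl group and is double-bonded to S5. S5 carries a formal positive charge, and O3, bonded to S5 alone, carries a formal negative charge. The alkene `[CH2:9]=[CH:4]c1ccc(Br)cc1` is para-bromostyrene, with no formal charge on any atom. Its C4 carries one hydrogen and the benzene ring, whose bromine stands para to that carbon. C9 is the methylene end of the double bond and carries two hydrogens. C1-C4 forms between the isopropyl-bearing carbon and the aryl-bearing carbon. O3-C9 forms between the negatively charged oxygen and the methylene end. C1-S5 drops to a single bond, and C4-C9 drops to a single bond. S5-O3 is drawn as a single bond on both sides of the arrow, and no bond breaks as drawn. At the saddle point of this step, the reacting atoms form a ring of five atoms, and the calculation gives it the exo shape. The product `CC(C)[C@@H:1]1[S:5][O:3][CH2:9][C@H:4]1c1ccc(Br)cc1` is neutral, with no formal charge on S5 or O3. Its new ring is a saturated oxathiolane of five atoms, in which S5 is bonded to C1 and O3, and O3 to S5 and C9. C1 and C4 are now stereocentres, each drawn with one configuration. Electronic energies in the gas phase, barriers from the separated molecules; both levels on geometries from B3LYP-D3(BJ)/def2-SVP. 7.5 kcal/mol at B3LYP-D3(BJ)/def2-SVP, 16.5 kcal/mol at B3LYP-D3(BJ)/def2-TZVP: this step's barrier moves by +9.0 kcal/mol between the two. The 423 steps of its class computed alike show +9.3 kcal/mol in the median for that change, eight of ten between +7.8 kcal/mol and +11.0 kcal/mol: this step lies inside that span. For a next step of this class computed alike: add the class's median to the barrier at B3LYP-D3(BJ)/def2-SVP and allow for 1.7 kcal/mol: so near the sum came to the barrier at B3LYP-D3(BJ)/def2-TZVP in eight of ten or more of these steps. This step's own sum, 16.8 kcal/mol, misses its barrier at B3LYP-D3(BJ)/def2-TZVP by 0.3 kcal/mol: within the allowance.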